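Straight off the drawing of `CC(=O)[CH:9]=[N+:8]=[N-:6].C/[CH:5]=[N:1]/C>>CC(=O)[C@@H:9]1[N:8]=[N:6][N:1](C)[C@H:5]1C`: C9 carries an acetyl group and one hydrogen, C5 carries a methyl group and one hydrogen, and N1 carries a methyl group. The step drawn here, read from left to right, is a 1,3-dipolar cycloaddition of a diazo compound to an imine.

Notes on the partners. The diazo compound `CC(=O)[CH:9]=[N+:8]=[N-:6]` is a chain of three atoms, C9, N8 and N6, with a formal plus charge on N8 and a formal minus charge on the terminal N6. C9 is the carbon end of that chain, joined to the carbonyl carbon of the acetyl group, and N6 is bonded to N8 alone. The imine `C/[CH:5]=[N:1]/C` brings a double bond between C5 and N1, with its two methyl groups drawn trans across it. The carbon-oxygen double bond of the acetyl group is drawn the same on both sides of the arrow.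

Now the bonds. The carbon end of the chain meets the imine carbon: C9-C5 forms. The nitrogen end meets the imine nitrogen: N6-N1 forms. C9-N8 drops to a single bond, and C5-N1 drops to a single bond. N8-N6 is drawn as a double bond on both sides of the arrow. At the saddle point the reacting atoms form a ring of five atoms, with the carbonyl of the acetyl group s-trans to the C9-N8 bond in the calculation.

What is new in `CC(=O)[C@@H:9]1[N:8]=[N:6][N:1](C)[C@H:5]1C` is an uncharged five-membered ring with three nitrogens in a row; C9 and C5 are now drawn as stereocentres with four single bonds each, and N1 has three single bonds.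

Electronic energies in the gas phase, barriers from the separated molecules; both levels on geometries from B3LYP-D3(BJ)/def2-SVP. From B3LYP/def2-SVP to B3LYP-D3(BJ)/def2-SVP this step's barrier goes from 29.2 kcal/mol to 21.4 kcal/mol: by -7.8 kcal/mol. That move has a median of -8.5 kcal/mol in its class (54 steps computed alike) and runs from -10.2 kcal/mol to -6.6 kcal/mol in eight of ten: this step lies inside that span. Add the class's median to a barrier at B3LYP/def2-SVP: in eight of ten or more of these steps the sum lay within 1.9 kcal/mol of the barrier at B3LYP-D3(BJ)/def2-SVP; on a next step of the class allow for as much. On this step itself 29.2 kcal/mol with the median added gives 20.7 kcal/mol, 0.7 kcal/mol from the 21.4 kcal/mol at B3LYP-D3(BJ)/def2-SVP: within that allowance; taken as it is, the barrier at B3LYP/def2-SVP misses that at B3LYP-D3(BJ)/def2-SVP by 7.8 kcal/mol; this step is one of the 54 steps counted.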